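`FC(F)(F)[C:3]#[N+:1][O-:9].c1coc([C:8]#[N:7])n1`

The ring of five atoms in which the bonds change is C3, N1 and O9 of one molecule with C8 and N7 of the other, drawn here for the trifluoromethyl member: `FC(F)(F)[C:3]#[N+:1][O-:9].c1coc([C:8]#[N:7])n1>>FC(F)(F)[c:3]1[n:1][o:9][c:8](-c2ncco2)[n:7]1`. The hydrogen member, same atoms: `[CH:3]#[N+:1][O-:9].c1coc([C:8]#[N:7])n1>>c1coc(-[c:8]2[o:9][n:1][cH:3][n:7]2)n1`. Two bonds form, C3-N7 and O9-C8. Going round the new five-membered ring of the product I meet C3, N1, O9, C8, N7. C3-N1 and N7-C8 are both drawn triple at the start, and both end up inside that ring. N1 carries a formal plus charge and O9 a formal minus at the start, and the product has neither. The second ring, already attached at C8, stays there as a substituent.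

What differs between the two reactions is the group on C3: trifluoromethyl in one, hydrogen in the other. That puts the change directly on an atom that gains a bond, at one end of the new C3-N7. Open questions for me: how high is the barrier with each group? Does the bond at C3 respond, or the other new bond across the ring? How evenly do the two form? Where does the step end?

Barrier first. Unless something else is named, an energy here is an electronic energy at ωB97M-V/def2-TZVP on geometries from B3LYP-D3(BJ)/def2-SVP in the gas phase, and a barrier is counted from the separated molecules. In the calculation, going from the hydrogen member to the trifluoromethyl member lowers the barrier in electronic energy above the separated molecules at ωB97M-V/def2-TZVP//B3LYP-D3(BJ)/def2-SVP in the gas phase by 1.2 kcal/mol, from 15.9 kcal/mol to 14.7 kcal/mol. A second pair of barriers stands beside these: the barrier in electronic energy above the separated molecules at B3LYP-D3(BJ)/def2-SVP in the gas phase for the trifluoromethyl member, 11.0 kcal/mol, is lower than that for the hydrogen member, 12.6 kcal/mol.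

Now the two saddle points, one bond at a time. A note for all talk of how far a bond has changed: by bond order is meant the Wiberg bond order in the IAO basis, at B3LYP-D3(BJ)/def2-SVP. The group stands on C3. The bond to ask about now is C3-N7. In the optimised structures, C3-N7 at the transition state of the hydrogen member, 1.99 Å, is longer than that bond at the transition state of the trifluoromethyl member, 1.95 Å. Then the other new bond, across the ring: O9-C8 at the transition state of the hydrogen member, 2.30 Å, is shorter than that bond at the transition state of the trifluoromethyl member, 2.45 Å.

How far have the new bonds come? The mean share of their change in bond order that the two forming bonds have made at the transition state of the hydrogen member, 22%, and that at the transition state of the trifluoromethyl member, 21%, are about the same. Where on the path do the saddle points lie? The transition state is early in both members. And how evenly do the two bonds change? The synchronicity at the transition state of the hydrogen member, 0.76, is larger than that at the transition state of the trifluoromethyl member, 0.64. Computed over the whole step, the reaction energy in electronic energy between the separate, relaxed molecules of the two sides at ωB97M-V/def2-TZVP//B3LYP-D3(BJ)/def2-SVP in the gas phase for the hydrogen member, -61.1 kcal/mol, is higher than that for the trifluoromethyl member, -65.0 kcal/mol.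

Does the O9-C8 distance at the saddle point go along with the barrier in this pair?

In this pair the lower barrier in electronic energy above the separated molecules at ωB97M-V/def2-TZVP//B3LYP-D3(BJ)/def2-SVP in the gas phase goes with the longer O9-C8 distance at the transition state.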